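`C/[N+:9]([CH2-:7])=[CH:3]/C#N.FC(F)(F)C(F)(F)[CH:8]=[CH2:6]>>C[N:9]1[CH2:7][C@H:8](C(F)(F)C(F)(F)F)[CH2:6][C@H:3]1C#N`

`C/[N+:9]([CH2-:7])=[CH:3]/C#N.C[CH:8]=[CH2:6]>>C[N:9]1[CH2:7][C@@H:8](C)[CH2:6][C@@H:3]1C#N`

One class holds both reactions shown: taken from left to right as drawn, either one is a 1,3-dipolar cycloaddition of an azomethine ylide to an alkene.

The pentafluoroethyl member and the methyl member differ in one group, the one on C8: pentafluoroethyl in the former, methyl in the latter. The left-hand side of each holds two molecules. One is the azomethine ylide, identical in both members: N9 bears a methyl group and a formal positive charge, is joined to C7, a methylene end with a formal negative charge, and is double-bonded to C3, which bears a cyano group. The other is the alkene, with C6 as its unsubstituted methylene end and C8 as the carbon that bears the varied group. The right-hand side of each is one neutral molecule built on a saturated five-membered ring of one nitrogen and four carbon atoms. Two bonds form in both members: C3-C6 and C7-C8. C6-C8 drops to a single bond. The carbon-nitrogen double bond at C3 is replaced by a single bond, and both formal charges are gone. The varied group stands directly on C8, an atom whose bonds change. On the left-hand side, C8 is an alkene carbon; on the right-hand side, it is a ring carbon bonded to C6 and C7, with C6 between it and C3.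

One definition serves both members: right-hand side less left-hand side, taken between the separate, relaxed molecules of the two sides; lower means more negative or less positive, and a lower member is named only where the two differ by more than 1.0 kcal/mol; reactants and products keep the structures optimised at B3LYP-D3(BJ)/def2-SVP, at whichever level their energy is computed; the reaction energies compared are electronic ones, for the gas phase. At M06-2X/def2-TZVP the pentafluoroethyl member shows a reaction energy of -61.8 kcal/mol, the methyl member one of -58.6 kcal/mol: the pentafluoroethyl member is lower in reaction energy by 3.2 kcal/mol. For the reaction energy at ωB97M-V/def2-TZVP the calculation returns -66.0 kcal/mol for the pentafluoroethyl member and -62.8 kcal/mol for the methyl member; the pentafluoroethyl member's reaction energy is the lower of the two, by 3.2 kcal/mol. The methyl member's reaction energy less the pentafluoroethyl member's equals the energy of an exchange on paper, in which the methyl member's reaction runs forwards and the pentafluoroethyl member's backwards. The shifts from M06-2X/def2-TZVP to ωB97M-V/def2-TZVP are -4.2 kcal/mol (the pentafluoroethyl member) and -4.2 kcal/mol (the methyl member); the difference is +3.2 kcal/mol both times: unchanged to the tenth. In this class, where 381 pairs of 354 reactions are counted, the median sizes are 4.5 kcal/mol for the shift of a reaction energy and 0.3 kcal/mol for the change of a difference; in eight pairs out of ten the change stays at 0.7 kcal/mol or less; a lower member is named at M06-2X/def2-TZVP in 293 pairs; at ωB97M-V/def2-TZVP that member stays lower in 272, gives way in none, and the call is too close in 21; this pair is part of that count. Given a further pair from this class, carry the difference at M06-2X/def2-TZVP over unchanged; eight times out of ten the difference at ωB97M-V/def2-TZVP lies within 0.7 kcal/mol of that; the ranking is kept in 272 of 293 ranked pairs; for a single reaction energy the median shift is 4.5 kcal/mol, two times the difference's 0.3 kcal/mol or more; agreement between the two settings is counted; the accuracy of either level is a separate matter. The rule holds exactly here: the difference is the same to the tenth at both settings; the ranking is the same both times: the pentafluoroethyl member lies lower at M06-2X/def2-TZVP and at ωB97M-V/def2-TZVP.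

How often such an estimate holds was counted on some computed cases of the class; for further cases it may hold less often.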